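`[H]/N=[CH:4]/[O:3][CH:9](C)[OH:6]`

The ring of atoms in which the bonds change at the transition state has four members, C4, O3, C9 and O6, and the step is `[H]/N=[CH:4]/[O:3][CH:9](C)[OH:6]>>C[CH:9]=[O:3].[H]/N=[CH:4]/[OH:6]`. The steps of one class all share one pattern of changing bonds between the same elements; in this step a carbon-oxygen bond forms, two carbon-oxygen bonds break and a carbon-oxygen single bond becomes a double bond; the members are steps that start from one molecule, taken from two public data sets and computed anew. Membership goes by the changing bonds and by which of them share an atom, not by what else the molecule bears; the largest member has 10 non-hydrogen atoms.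

What is the starting molecule? It is `[H]/N=[CH:4]/[O:3][CH:9](C)[OH:6]`, a single open chain. O3 bridges two carbons, C4 and C9, and C9 also carries the hydroxyl oxygen O6.

What else sits at the reacting atoms? C9 bears a methyl group and a hydrogen. C4 bears a hydrogen and a double bond to a nitrogen, and that nitrogen bears a hydrogen of its own. O6 bears a hydrogen, and O3 bears none.

Which bonds change, and between which atoms? C9-O6 breaks and C4-O6 forms, which puts the hydroxyl oxygen O6 on C4. C4-O3 breaks, and C9-O3 rises to a double bond.

What is new in the products? The one molecule has become two. In `C[CH:9]=[O:3]`, acetaldehyde, C9 bears O3 as a carbonyl oxygen. In `[H]/N=[CH:4]/[OH:6]`, C4 bears O6 with its hydrogen, beside the nitrogen.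

Measured from the minimum at the reactant end of the path, the two barriers share one level, B3LYP-D3(BJ)/def2-SVP, which also gave geometries and harmonic frequencies; the gas counts as ideal, 1 atm, 298.15 K; in this class one molecule passes through the saddle point. The Gibbs free energy of activation is the electronic barrier plus the changes in zero-point energy and thermal enthalpy, plus the entropy term, which is minus the temperature times the change in entropy. In electronic energy the barrier is 69.9 kcal/mol, in free energy 66.5 kcal/mol: this step's correction comes to -3.4 kcal/mol. By itself the entropy term is -0.4 kcal/mol: on one molecule's way to the saddle point, translation and nearly all rotation stay as they were. Over 110 counted steps of the class: a median correction of -2.1 kcal/mol, -3.4 kcal/mol to -0.9 kcal/mol for four in five; this step's correction lies at the lower end of that range. A margin of 1.3 kcal/mol around the electronic barrier less 2.1 kcal/mol took in at least four in five of these steps: keep it for a further step. Applied here the rule yields 67.8 kcal/mol, the calculation 66.5 kcal/mol; that leaves 1.3 kcal/mol, which is inside the margin.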